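Notes to self, one step: `[O-:1][c:4]1c(c(oc2ccccc21)=O)/C=C/C(N1C(=O)C=CCC1)=O.[CH3:8][Br:5]>>C1CN(C(C=C1)=O)C(=O)/C=C/c1[c:4](c2c(cccc2)oc1=O)[O:1][CH3:8].[Br-:5]`. On the left, O1 carries the formal negative charge and is bonded to C4, a ring carbon. One neighbour of C4 bears the alkenyl chain that ends in a carbonyl on a ring nitrogen; the other neighbour is a carbon of the fused benzene ring. C8 is a methyl carbon, with three hydrogens and Br5 on it. Between the two sides O1-C8 forms and C8-Br5 breaks, and in the products the formal negative charge sits on Br5.

As drawn, the step is a halide displacement at carbon by an aryloxide.

How high is the barrier of this step? What kind of energy does that number mean, and counted from what? Fix the convention first: the measure is gas-phase electronic energy, from the separate molecules, where nothing else is named. Behind the energies and geometries stands a neural network potential, OrbMol v2. The step has a 12.4 kcal/mol barrier, in electronic energy, above the separate molecules. The path was followed from one initial conformer.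

Next kind of energy. In free energy (low modes treated after Grimme, 298 K, 1 atm), the barrier from the separated molecules lies 12.6 kcal/mol higher than in electronic energy. The step then carries a 25.0 kcal/mol barrier, in free energy, above the isolated molecules. That treatment of soft vibrations places each one between an oscillator and a free rotor, and the softer the vibration, the closer to the rotor.

Now the zero of the count. Two partners give two possible zeros: the separate molecules, or the pair bound to each other. The same saddle point also has a 21.5 kcal/mol barrier, in electronic energy, above the partners' complex. The electronic barrier is 9.1 kcal/mol higher from the complex of the two partners than from the separated molecules. In free energy the same saddle point has a 22.5 kcal/mol barrier, in free energy, above the complex of both partners. The potential approximates ωB97M-V in def2-TZVPD.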